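At the reactant end of the path every bond stands as drawn, and the whole step reads `O=[C:5]1[CH2:8][C@@H:7](c2ccccc2F)[O:9]1>>O=[C:5]=[CH2:8].Fc1ccccc1[CH:7]=[O:9]`. The reactant `O=C1C[C@@H](c2ccccc2F)O1` is a lactone with a four-membered ring. The products are ketene, `C=C=O`, and the aldehyde `O=Cc1ccccc1F`, a benzaldehyde with a fluorine on the ring carbon next to the one that bears the formyl group. The step drawn here, read from left to right, is a [2+2] cycloreversion of a beta-lactone to a ketene and a carbonyl compound.

Going round the ring of the reactant, C5 is the carbonyl carbon: it carries the exocyclic oxygen, and its ring neighbours are C8 and O9. C8 is a methylene group, with two hydrogens and no other substituent, and it links C5 to C7. C7 is the one stereocentre of the molecule; it carries a hydrogen and the ortho-fluorophenyl group, and it is joined to O9. O9 is the ring oxygen, bonded to C7 and C5 and bearing nothing else. Among the ring atoms, C7 alone carries a carbon group outside the ring, and the fluorine stands on the benzene ring next to the carbon attached to C7.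

Two bonds break in this step: C8-C7 and O9-C5. They are opposite edges of the ring, so the ring comes apart into two fragments, each holding two of its atoms. In the fragment of C5 and C8, C8-C5 rises to a double bond. C5 then carries two double bonds, one to C8 and one to its carbonyl oxygen, and C8 is the methylene end of the ketene. In the fragment of C7 and O9, C7-O9 rises to a double bond. C7 keeps its hydrogen and its fluorophenyl group and becomes the aldehyde carbon. As drawn, the aldehyde has no stereocentre. The carbon-oxygen double bond at C5 and the fluorophenyl group are drawn the same on both sides of the arrow. The drawing fixes the two ends of the step: one molecule on the left, two on the right.

Counted from the minimum at the reactant end of the path, the energies are electronic, at B3LYP-D3(BJ)/def2-SVP in the gas phase; how far a bond has come is measured by the share made of its change in Wiberg bond order from end to end of the path. The barrier comes to 49.8 kcal/mol, the reaction energy to +22.1 kcal/mol. The saddle point in numbers: C8-C7 2.38 Å (bond order 0.30) and O9-C5 1.67 Å (bond order 0.54). The 143 steps of its class, computed alike, have a median of 62% for how far the two breaking bonds have come at the saddle point, and eight of ten lie between 55% and 68%; here it is 59% on the mean: this step lies inside that span. Cut in two at their median reaction energy, +25.4 kcal/mol, these steps part so: the less uphill half has its saddle points at a median of 57%, the other half at 65%: in this class the bonds have come less far at the saddle points of the less uphill steps; this step is of the less uphill half. The 87 classes computed alike, cut in three by their median reaction energies: in the most downhill third (-107.9 kcal/mol to -31.5 kcal/mol) the classes' saddle points lie at a median of 27%, in the middle third at 39%, in the third at the uphill end (-9.5 kcal/mol to +39.7 kcal/mol) at 51%; this step's class, at +25.4 kcal/mol, is of the last third; for related steps textbooks know this direction, the more downhill the earlier the saddle point, as the Hammond postulate. In this step's class the bonds have come within 7 points of the class's median in eight of ten or more of the steps: so much to allow for on a next step of the class; less far the less uphill that next step is.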